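`CCC(=O)c1cccc[c:5]1[O:9]/[C:8](C)=[N:1]/C>>CCC(=O)c1cccc[c:5]1[N:1](C)[C:8](C)=[O:9]`

`C/[N:1]=[C:8](\C)[O:9][c:5]1ccccc1C(F)F>>C[N:1]([C:8](C)=[O:9])[c:5]1ccccc1C(F)F`

Read from left to right, both reactions drawn here are of one class: each is a Chapman rearrangement.

The single change between the two structures is the group on the ring carbon adjacent to C5: a propanoyl group in the propanoyl member, a difluoromethyl group in the difluoromethyl member. In the propanoyl member, that ring carbon is bonded to a ketone carbonyl carbon, which also bears an ethyl group. In the difluoromethyl member, it is bonded to a carbon bearing two fluorine atoms and one hydrogen atom. Apart from this group, the two reactants are drawn alike. Each is an aryl imidate: C5 of a benzene ring is bonded to O9, and O9 is bonded to C8. C8 carries a methyl group and is doubly bonded to N1, which also carries a methyl group. In both reactions, C5-N1 forms and C5-O9 breaks. C8-N1 drops to a single bond, and O9-C8 rises to a double bond. The changed group therefore sits next to C5, an atom that exchanges its bond to oxygen for one to nitrogen, and none of the group's own atoms is a labelled reacting atom. Each product is a tertiary amide, in which N1 is bonded to the methyl group, to C5 of the ring and to C8. C8 now carries its methyl group and a double bond to O9.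

The kind of energy and the medium stay the same throughout: electronic energy, in the gas phase; gaps of 1.0 kcal/mol or less are left uncalled; both members' barriers are counted from the reactant at its lowest located minimum; one set of geometries, from B3LYP-D3(BJ)/def2-SVP, serves both levels. The propanoyl member's barrier stands at 33.5 kcal/mol and the difluoromethyl member's at 38.0 kcal/mol at B3LYP/def2-SVP; the propanoyl member's is the lower by 4.5 kcal/mol. The propanoyl member comes to a barrier of 33.7 kcal/mol at B3LYP-D3(BJ)/def2-SVP, the difluoromethyl member to one of 38.0 kcal/mol; between the two lies a gap of 4.3 kcal/mol, the propanoyl member being the lower. The barriers move by +0.2 kcal/mol for the propanoyl member and by 0.0 kcal/mol for the difluoromethyl member between B3LYP/def2-SVP and B3LYP-D3(BJ)/def2-SVP: the gap (the difluoromethyl member's barrier less the propanoyl member's) goes from +4.5 kcal/mol to +4.3 kcal/mol and so moves by 0.2 kcal/mol. Over 178 counted pairs, made of 132 reactions of this class, barriers move by 0.2 kcal/mol in the median, gaps by 0.2 kcal/mol, each taken without its sign; in eight of ten pairs the gap moves by 0.8 kcal/mol at most; among the 94 pairs with a called gap at B3LYP/def2-SVP the order is the same at B3LYP-D3(BJ)/def2-SVP for 86, the other way round for none and too close to call for 8; this pair is one of those counted. For a further pair of this class, what the gap is at B3LYP/def2-SVP serves as the estimate at B3LYP-D3(BJ)/def2-SVP, and eight of ten stay within 0.8 kcal/mol of that; a barrier by itself moves by 0.2 kcal/mol in the median, no further than a gap (0.2 kcal/mol); none of these numbers says how accurate either level is. For this pair the gap's move is 0.2 kcal/mol: within the 0.8 kcal/mol that covers eight cases of ten; and the order stands: the lower barrier is the propanoyl member's at B3LYP/def2-SVP and at B3LYP-D3(BJ)/def2-SVP.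

How often such an estimate holds was counted on some computed cases of the class; for further cases it may hold less often.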